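`O=c1o[cH:6][cH:8][cH:1][cH:3]1.COC(OC)[CH:4]=[CH2:9]>>COC(OC)[C@H:4]1[C@@H:3]2C(=O)O[C@@H:6]([CH:8]=[CH:1]2)[CH2:9]1`

`O=c1o[cH:6][cH:8][cH:1][cH:3]1.C1CC1[CH:4]=[CH2:9]>>O=C1O[C@@H:6]2[CH:8]=[CH:1][C@H:3]1[C@@H:4](C1CC1)[CH2:9]2`

Taken from left to right as drawn, the one reaction is a Diels-Alder reaction of a 2-pyrone with an alkene and so is the other.

The single change between the two reactions is one group: the dimethoxymethyl member has a dimethoxymethyl group where the cyclopropyl member has a cyclopropyl group. On the left-hand side of each reaction stand two molecules: the pyrone, a six-membered ring that holds one ring oxygen with a carbonyl carbon beside it, and an alkene with a methylene end. On the right-hand side stands one bicyclic molecule, a six-membered carbon ring bridged by an ester unit. For both members, the right-hand side has two bonds that the left-hand side lacks: C3-C4 and C6-C9 form. C4-C9 drops to a single bond. Within the pyrone ring, C3-C1 and C8-C6 drop to single bonds, and C1-C8 rises to a double bond. No pair of atoms bonded on the left-hand side is parted on the right-hand side. The varied group sits on C4 on each side: on an alkene carbon on the left-hand side, and on a ring carbon bonded to C3 and C9 on the right-hand side. The dimethoxymethyl group is attached through its central carbon, the cyclopropyl group through one of its ring carbons.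

Structures are not part of the comparison: reactants and products are the gas-phase ones in both media; a reaction energy is, for both members, the difference between the separate, relaxed molecules of the two sides, left-hand side subtracted from right-hand side; only the medium changes; the reaction energies stay electronic and at B3LYP-D3(BJ)/def2-SVP; two reaction energies within 1.0 kcal/mol of each other are too close to call; otherwise the more negative one is named as the lower.

In the gas phase, -27.3 kcal/mol is computed as the reaction energy of the dimethoxymethyl member, -25.6 kcal/mol as that of the cyclopropyl member; the dimethoxymethyl member's reaction energy is the lower of the two, by 1.7 kcal/mol.

In a conductor-like polarizable continuum model of toluene the reaction energy of the dimethoxymethyl member is -27.2 kcal/mol and that of the cyclopropyl member -25.1 kcal/mol, so that the dimethoxymethyl member lies 2.1 kcal/mol lower.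

Subtracting the dimethoxymethyl member's reaction energy from the cyclopropyl member's gives the energy of a formal exchange: the cyclopropyl member's reaction forwards, the dimethoxymethyl member's backwards.

Between the gas phase and the conductor-like model of toluene the shifts in reaction energy are +0.1 kcal/mol for the dimethoxymethyl member, +0.5 kcal/mol for the cyclopropyl member; the difference reads +1.7 kcal/mol in the gas phase and +2.1 kcal/mol in the conductor-like model of toluene and so changes by 0.4 kcal/mol.

For this class the count runs over 178 pairs, which draw on 125 reactions: a pair's difference changes by a median of 0.2 kcal/mol, against 0.5 kcal/mol for a reaction energy alone, both as sizes; in eight pairs out of ten the change is 0.4 kcal/mol or less; ranking is possible in the gas phase for 124 pairs: in the conductor-like model of toluene the ranking comes out the same in 120, opposite in none, too close to call in 4; this pair was itself counted.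

If a further pair from the class is to be judged, take the difference in the conductor-like model of toluene to be its value in the gas phase: within 0.4 kcal/mol of that value eight times out of ten; the ranking is kept in 120 of 124 ranked pairs; the 0.2 kcal/mol of a difference compares with 0.5 kcal/mol for a reaction energy on its own: at least double; the 0.4 kcal/mol reflects how the differences scatter, not how accurate the continuum model is.

Held against that rule, this pair's difference changes by 0.4 kcal/mol, within the rule's 0.4 kcal/mol; the ranking is the same both times: the dimethoxymethyl member lies lower in the gas phase and in the conductor-like model of toluene.

How often such an estimate holds was counted on some computed cases of the class; for further cases it may hold less often.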